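Student: How high is the barrier when the hydrazide nitrogen of `[CH2:1]=[C:2](O)[C:9](=[O:6])[NH:8]N` moves from the carbonyl carbon to the methylene end, and what does the saddle point look like?

Tutor: Let me begin with a forecaster who saw only the drawn structures. The forecaster thought at once of a nitrogen shifting across a unit of three carbons. It reasoned that the nitrogen would have to pass through a tight ring made of N8, C9, C2 and C1. The forecaster judged that such a shift should be disfavoured by its orbitals, and it concluded that the barrier should be very high. The forecaster argued further that the amide would be given up for a cumulated hydroxyketene, which it thought much the poorer arrangement. The forecaster inferred that an energy-consuming step should have a late transition state, one that would look like the ketene. For the geometry, the forecaster reasoned that a nitrogen bound partly to two carbons so close to each other should keep both partial bonds at intermediate lengths. Given the expected lateness, the forming bond should be a little shorter than the breaking bond, in the forecaster's view.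

Now read the reaction itself, `N[NH:8][C:9](=[O:6])[C:2](O)=[CH2:1]>>N[NH:8][CH2:1][C:2](O)=[C:9]=[O:6]`. N8-C1 forms and N8-C9 breaks. As drawn, C2-C1 drops to a single bond, and C9-C2 rises to a double bond, which leaves the ketene `NNCC(O)=C=O`. The reacting atoms form a ring of four atoms at the transition state.

Take the geometry before any energy. For the new bond, the optimised saddle point has N8-C1 measuring 1.93 Å at the transition state, on the way to N8-C1 measuring 1.45 Å at the product end of the path. On that distance, the blind forecast of 1.95 Å for N8-C1 at the transition state was 0.02 Å too long, which counts as a hit. The amide bond starts with N8-C9 measuring 1.36 Å at the reactant end of the path, and the calculation finds N8-C9 measuring 1.53 Å at the transition state. The forecast of 2.05 Å for N8-C9 was 0.52 Å too long.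

Lengths tell only part of how far each bond has come, and bond orders are the other gauge. A word on definitions: bond orders are Wiberg bond orders in the IAO basis and charges are IAO charges, at B3LYP-D3(BJ)/def2-SVP. At the saddle point there is a bond order of 0.54 for N8-C1 at the transition state beside a bond order of 0.83 for N8-C9. Expressed as progress, N8-C1 has made 52% of its change in bond order, while N8-C9 has made 32% of its change in bond order. Averaged, the two forming and breaking bonds have made 42% of their change in bond order on average. As for where the saddle point lies along the path, the blind forecast that the transition state would be late does not hold: the saddle point is central. About the form of the path, the path runs in two stages through a single transition state, with no minimum between them.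

That leaves your first question, the height. The convention comes before the values: barriers are counted from the minimum at the reactant end of the path; unless something else is named they are given in electronic energy, in the gas phase, at ωB97M-V/def2-TZVP//B3LYP-D3(BJ)/def2-SVP. Between the two ends the computed change is a 36.7 kcal/mol reaction energy in electronic energy between the minima at the two ends of the path at ωB97M-V/def2-TZVP//B3LYP-D3(BJ)/def2-SVP in the gas phase. Two other functionals were tried on the same geometries. One yields a barrier in electronic energy above the minimum at the reactant end of the path at B3LYP-D3(BJ)/def2-SVP in the gas phase that comes to 72.3 kcal/mol. Another yields a barrier in electronic energy above the minimum at the reactant end of the path at M06-2X/def2-TZVP//B3LYP-D3(BJ)/def2-SVP in the gas phase that comes to 72.7 kcal/mol. The reference value is a barrier in electronic energy above the minimum at the reactant end of the path at ωB97M-V/def2-TZVP//B3LYP-D3(BJ)/def2-SVP in the gas phase that comes to 71.9 kcal/mol. Regarding the height, the blind forecast of 52.0 kcal/mol for the barrier in electronic energy above the minimum at the reactant end of the path at ωB97M-V/def2-TZVP//B3LYP-D3(BJ)/def2-SVP in the gas phase was 19.9 kcal/mol too low.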